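Which bonds have to be made and broken in `C[S@:7]([CH2:4][C:2](c1ccco1)=[CH2:6])=[O:3]>>C[S:7][O:3][CH2:6][C:2](c1ccco1)=[CH2:4]`? C6-O3 has to form and C4-S7 has to break. As drawn, from left to right, this step is a [2,3]-sigmatropic rearrangement of an allylic sulfoxide or selenoxide (the Mislow-Evans type).

What is the reactant? It is a sulfoxide. Its sulfur, S7, carries a methyl group, the oxygen O3 and the methylene carbon C4, and it is drawn with a defined configuration. C4 is joined to C2, and C2 stands in a double bond to the methylene end C6.

What sits at the reacting atoms besides this chain? C2 carries a furan ring, attached through the ring carbon beside the ring oxygen. That five-membered ring holds four carbons and one oxygen, and none of its bonds changes as drawn. C4 and C6 each carry two hydrogens, and all four remain in place. The methyl group remains on S7.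

What else changes along the chain? C2-C4 rises to a double bond and C6-C2 drops to a single bond. S7-O3, drawn double in the reactant, drops to a single bond.

Which atoms take part at the saddle point? There the reacting atoms form a ring of five atoms: S7, O3, C6, C2 and C4.

What is new in the product? It is a sulfenate ester: O3 now links S7 to C6 through the new C6-O3 bond. S7 bears only the methyl group and O3, with no configuration drawn, and C4 has become the methylene end of the double bond to C2.

On geometries from B3LYP-D3(BJ)/def2-SVP throughout: electronic energies in the gas phase, with barriers from the reactant at its lowest located minimum. At M06-2X/def2-TZVP this step's barrier is 24.9 kcal/mol, at ωB97M-V/def2-TZVP 25.6 kcal/mol: a move by +0.7 kcal/mol. The class's own record, 114 steps computed alike: a median move of +0.5 kcal/mol, eight of ten from -0.2 kcal/mol to +1.0 kcal/mol: this step lies inside that span. The class's median move, +0.5 kcal/mol, is small: what counts on a next step of this class computed alike is the allowance: the barrier at M06-2X/def2-TZVP with the median added came within 0.7 kcal/mol of the barrier at ωB97M-V/def2-TZVP in eight of ten or more of these steps. For this step the sum is 25.4 kcal/mol and the barrier at ωB97M-V/def2-TZVP 25.6 kcal/mol: 0.2 kcal/mol apart, within the allowance; with nothing added the two barriers lie 0.7 kcal/mol apart; this step is one of the 114 steps counted.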